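How far along its path does the saddle point of this step lie, and does the step go with its class?

Let us begin with the ring of atoms in which the bonds change, and read it from the reaction as drawn: `COC(=O)[CH:3]=[N+:8]=[N-:2].CN(C)[CH:4]=[CH2:9]>>COC(=O)[C@H:3]1[N:8]=[N:2][CH2:9][C@H:4]1N(C)C`. The step drawn here, read from left to right, is a 1,3-dipolar cycloaddition of a diazo compound to an alkene.

Now take the two molecules in turn. The left-hand one, `COC(=O)[CH:3]=[N+:8]=[N-:2]`, is the diazo compound, methyl diazoacetate. Its three reacting atoms form a chain that runs C3, N8, N2. C3 is the carbon of the chain, N8 is the middle nitrogen with the formal plus charge, and N2 is the end nitrogen with the formal minus charge. C3 carries one hydrogen and the methyl ester group, and the carbonyl carbon of that ester is bonded directly to C3.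

The second molecule, `[CH2:9]=[CH:4]N(C)C`, is the alkene. Its two reacting atoms are C4 and C9, joined by the double bond. C4 carries one hydrogen and the dimethylamino group, whose nitrogen is bonded directly to C4. C9 is a methylene end with two hydrogens and no other group.

Lay the two molecules side by side and match their ends: C3 meets C4, and N2 meets C9. The atoms C3, N8, N2, C9 and C4 make up the ring of five reacting atoms at the saddle point.

Two bonds form. C3-C4 forms between the diazo carbon and the alkene carbon that bears the dimethylamino group. N2-C9 forms between the end nitrogen and the methylene end. C3-N8 drops to a single bond, and C4-C9 drops to a single bond. N8-N2 is drawn as a double bond on both sides of the arrow.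

The product, `COC(=O)[C@H:3]1[N:8]=[N:2][CH2:9][C@H:4]1N(C)C`, is a five-membered ring with two neighbouring nitrogens and three carbons, and it has no formal charges. Going round it, C3 is bonded to N8, N8 to N2, N2 to C9, C9 to C4, and C4 back to C3. C3 still bears the methyl ester group and C4 the dimethylamino group, so these two groups stand on neighbouring ring carbons, each of which keeps one hydrogen and is drawn as a stereocentre. C9 is now the ring's methylene group, lying between N2 and C4.

At B3LYP-D3(BJ)/def2-SVP in the gas phase: electronic energies, counted from the complex of the two partners; a bond's progress is the share made of its change in Wiberg bond order between the path's two ends. The barrier comes to 24.6 kcal/mol, the reaction energy to -10.5 kcal/mol. The saddle point has C3-C4 at 2.40 Å (bond order 0.26) and N2-C9 at 2.01 Å (bond order 0.48). On the mean the two forming bonds have come 38% of their way at the saddle point; the 657 steps of its class computed alike show a median of 34%, eight of ten between 27% and 39%: this step lies at the upper edge of that span, within a point of its end. Halved at the median of their reaction energies, -23.3 kcal/mol, these steps show a median of 32% at the saddle points of the more downhill half and of 37% in the other half: in this class the bonds have come less far at the saddle points of the more downhill steps; this step is of the less downhill half. Three classes, computed alike and ordered by their median reaction energies, each with that median and, behind it, the median of how far the bonds have come at its saddle points: 166 steps of the kind an intramolecular Diels-Alder reaction: -36.3 kcal/mol, 35%; this step's own class, 657 steps: -23.3 kcal/mol, 34%; 284 steps of the kind a four-electron ring opening of a 1-azetine: -6.2 kcal/mol, 46%. A next step of this step's class has 7 points to allow for around the class's median: eight of ten or more of its steps keep within that; less far the more downhill that next step is. For steps of this kind the more reliable ωB97M-V/def2-TZVP puts the reaction energy about 8 kcal/mol lower than B3LYP-D3(BJ)/def2-SVP does, which would make it about -18 kcal/mol for this step. ωB97M-V/def2-TZVP also gives this step a barrier of 29.4 kcal/mol. At ωB97M-V/def2-TZVP the median reaction energy for this step's class would be about -31 kcal/mol in place of -23.3 kcal/mol.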